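Same starting structures on both paths, `COC(=O)[N:7]=[N+:9]=[N-:6]` and `C/[CH:4]=[CH:3]\C1OCCO1`, and all that differs is which end of the alkene meets which end of the azide. Reading the labels: in the azide, N7 carries the ester group, N9 is the central nitrogen and N6 is the terminal one. In the alkene, C3 carries the dioxolane ring and C4 carries the methyl group.

Path 2 is drawn as `COC(=O)[N:7]=[N+:9]=[N-:6].C/[CH:4]=[CH:3]\C1OCCO1>>COC(=O)[N:7]1[N:9]=[N:6][C@@H:4](C)[C@H:3]1C1OCCO1`. Here N7-C3 forms and N6-C4 forms. The nitrogen with the ester group ends up bonded to the carbon with the dioxolane ring. Path 1 is drawn as `COC(=O)[N:7]=[N+:9]=[N-:6].C/[CH:4]=[CH:3]\C1OCCO1>>COC(=O)[N:7]1[N:9]=[N:6][C@@H:3](C2OCCO2)[C@H:4]1C`. Here N7-C4 forms and N6-C3 forms. Now the nitrogen with the ester group ends up bonded to the carbon with the methyl group.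

Common to both: two new bonds, and a new ring of five atoms made of N7, N9, N6, C3 and C4. In both, C3-C4 drops to a single bond and N7-N9 drops to a single bond. The dioxolane ring and the ester group keep all their drawn bonds. The two products are regioisomers, `COC(=O)N1N=N[C@@H](C)[C@H]1C1OCCO1` from path 2 and `COC(=O)N1N=N[C@@H](C2OCCO2)[C@H]1C` from path 1.

Open questions for my notes. Are the two forming bonds of a path equally long at its transition state? How far along the path does each transition state stand? How high is the barrier on each path, and can a winner be named? How do the two products compare in energy?

Take path 2 and its pair of distances, N7-C3 and N6-C4. Are they equal? N7-C3 at the transition state of path 2, 2.18 Å, is longer than N6-C4, 2.12 Å. Same question for path 1, with the swapped pairing of N7-C4 and N6-C3. N7-C4 at the transition state of path 1, 2.21 Å, is longer than N6-C3, 2.16 Å. On both paths the reacting atoms at the saddle point form a ring of five atoms.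

How far have these structures come? A note on terms, for when I reread this: by bond order is meant the Wiberg bond order in the IAO basis, at B3LYP-D3(BJ)/def2-SVP. Placing the two saddle points, the transition state is early in both paths.

Now the heights of the two saddle points. Here the level is ωB97M-V/def2-TZVP//B3LYP-D3(BJ)/def2-SVP in the gas phase, energies are told in electronic energy and a barrier is measured from the separated molecules, save where something else is named. Setting the two paths next to each other, the barrier in electronic energy above the separated molecules at ωB97M-V/def2-TZVP//B3LYP-D3(BJ)/def2-SVP in the gas phase on path 2, 19.3 kcal/mol, and that on path 1, 19.2 kcal/mol, are about the same. For the gap between them, the barrier in electronic energy above the separated molecules at ωB97M-V/def2-TZVP//B3LYP-D3(BJ)/def2-SVP in the gas phase of path 1 and that of path 2 lie 0.1 kcal/mol apart, which counts as about the same. On the question of a winner, path 1 and path 2 lie too close to name a winner.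

What about the transition states themselves, beyond their energies? Comparing the two structures, the two paths are about the same in the mean share of their change in bond order that the two forming bonds have made and the synchronicity, all at the transition state. What does differ is the connectivity at the reacting atoms. In path 2, N7 meets C3, the carbon with the dioxolane ring, and N6 meets C4, the carbon with the methyl group. In path 1 these partners are swapped.

Next, the products. In each drawn product, N9 and N6 are joined by a double bond, and C3 and C4 each carry one hydrogen and one substituent. Going from the separated molecules to these rings, the reaction energy in electronic energy between the separate, relaxed molecules of the two sides at ωB97M-V/def2-TZVP//B3LYP-D3(BJ)/def2-SVP in the gas phase on path 2, -33.8 kcal/mol, and that on path 1, -34.2 kcal/mol, are about the same.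

Last comes the second pair of barriers for these notes: the barrier in electronic energy above the separated molecules at B3LYP-D3(BJ)/def2-SVP in the gas phase on path 2, 10.8 kcal/mol, and that on path 1, 10.8 kcal/mol, are about the same.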